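Bonds to track in `O=[C:3]1[CH2:8][C@@H:6](c2ccccc2F)[CH2:2]1>>O=[C:3]=[CH2:8].Fc1ccccc1[CH:6]=[CH2:2]`: C8-C6 and C2-C3 have to break, and no bond has to be made between atoms not already joined. The step drawn here, read from left to right, is a [2+2] cycloreversion of a cyclobutanone to a ketene and an alkene. The reactant `O=[C:3]1[CH2:8][CH:6](c2ccccc2F)[CH2:2]1` is a four-membered carbon ring, running C3, C8, C6, C2 and back to C3. C3 is the carbonyl carbon of the ring, with its oxygen drawn as a double bond. C8 and C2 are methylene carbons flanking C3. C6 stands opposite C3 across the ring and bears one hydrogen and a phenyl ring, with fluorine on the phenyl carbon next to the one attached to C6. The two bonds that break are opposite edges of the four-membered ring. One product is the ketene `[CH2:8]=[C:3]=O`: C8-C3 rises to a double bond, and C8 is now a methylene end. The other is the alkene `[CH2:2]=[CH:6]c1ccccc1F`: C6-C2 rises to a double bond, with the aryl group on C6 and C2 as a methylene end. Geometries from B3LYP-D3(BJ)/def2-SVP; on them electronic energies in the gas phase, barriers from the reactant at its lowest located minimum. Between M06-2X/def2-TZVP and ωB97M-V/def2-TZVP this step's barrier moves by +3.2 kcal/mol: from 46.0 kcal/mol to 49.2 kcal/mol. Its class, 44 steps computed alike, has a median of +2.2 kcal/mol for that change, with eight of ten from +1.9 kcal/mol to +3.2 kcal/mol: this step lies at the upper edge of that span. The barrier at M06-2X/def2-TZVP with the class's median added came within 1.0 kcal/mol of the barrier at ωB97M-V/def2-TZVP in eight of ten or more of these steps: allow for as much on a next step of the class. This step itself: 46.0 kcal/mol at M06-2X/def2-TZVP against 49.2 kcal/mol at ωB97M-V/def2-TZVP, 3.2 kcal/mol apart; with the median added 48.2 kcal/mol, 1.0 kcal/mol apart: within the allowance. This step is itself among the 44 steps counted.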